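Can you take me through this step and its barrier: `CC1(C)[O:1][CH2:7]1>>CC1(C)[O+:1]=[C-:7]1.[H][H]`?

Start with the bonds that have to be made and broken: H7a-H7b has to form, and C7-H7a and C7-H7b have to break. Steps of two public data sets, computed anew, with the same pattern of forming, breaking and order-changing bonds between the same elements make up its class.

Look at the reactant, `CC1(C)[CH2:7][O:1]1`, an epoxide. It is a three-membered ring of O1, C7 and one unlabelled carbon. That unlabelled carbon bears two methyl groups, and its two ring bonds go to O1 and to C7. C7 is the methylene carbon of the ring: it carries H7a and H7b, and its other two bonds stay inside the ring, one to O1 and one to the unlabelled carbon. O1 carries no hydrogen, and its two bonds are both ring bonds. All the atoms of the reactant are drawn without a formal charge.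

Both hydrogens that take part sit on the same carbon, C7, and the oxygen and the methyl-bearing carbon carry none of them. H7a and H7b end up bonded to each other as a separate molecule of dihydrogen, `[H][H]`. C7-O1 rises to a double bond. In the other product, `CC1(C)[C-:7]=[O+:1]1`, the drawn ring of three atoms is still there, and what is new in it is that double bond between O1 and C7. O1 now bears a formal positive charge, and C7 bears a formal negative charge and has no hydrogen left. At the saddle point, C7, H7a and H7b form a ring of three, and C7-O1 lies outside that ring.

On geometries from B3LYP-D3(BJ)/def2-SVP throughout: electronic energies in the gas phase, with barriers from the minimum at the reactant end of the path. From M06-2X/def2-TZVP to ωB97M-V/def2-TZVP this step's barrier goes from 98.1 kcal/mol to 95.0 kcal/mol: by -3.1 kcal/mol. In its class, 75 steps computed alike, the same change comes to -2.8 kcal/mol in the median and to between -3.0 kcal/mol and -2.5 kcal/mol in eight of ten: this step lies under the lower end of that span. A next step of this class computed alike: its barrier at M06-2X/def2-TZVP plus the class's median, give or take 0.3 kcal/mol, is what to expect at ωB97M-V/def2-TZVP: it held in eight of ten or more of these steps. This step's own sum, 95.3 kcal/mol, misses its barrier at ωB97M-V/def2-TZVP by 0.3 kcal/mol: within the allowance; the allowance is the longer of the span's two sides, so a step beyond the span's nearer end can still lie within the allowance; taken as it is, the barrier at M06-2X/def2-TZVP misses that at ωB97M-V/def2-TZVP by 3.1 kcal/mol; this step is one of the 75 steps counted.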